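The propanoyl member: `CCC(=O)[C:8]1=[CH:1][O:2][C:5]1(C)C>>CCC(=O)[C:8]([CH:1]=[O:2])=[C:5](C)C`

The 3,5-difluorophenyl member: `C[C:5]1(C)[O:2][CH:1]=[C:8]1c1cc(F)cc(F)c1>>C[C:5](C)=[C:8](c1cc(F)cc(F)c1)[CH:1]=[O:2]`

Each of the two reactions drawn here, read from left to right, is a four-electron ring opening of a 2H-oxete.

Same in both members: the ring and its bond changes. Each reactant is a four-membered ring of one oxygen and three carbons. Going round it: C1 carries one hydrogen and is double-bonded to C8; O2 links C1 to C5; C5 carries two methyl groups and is singly bonded to C8. O2-C5 breaks, in both members, and the ring opens. The drawing has no new bond between atoms that were unbonded. O2-C1 rises to a double bond. C8-C5 rises to a double bond. C1-C8 drops to a single bond.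

The one group that changes sits on C8. The propanoyl member has a propanoyl group there, attached through its carbonyl carbon. The 3,5-difluorophenyl member has a benzene ring there, with fluorine at both positions meta to the attachment point. C8 is itself a reacting atom, with two ring bonds changing order, and it is bonded to C5, an end of the breaking bond.

Each product is an open-chain aldehyde: C1 and O2 form the aldehyde group, and C8 carries that group, the varied group and a double bond to C5, which keeps its two methyl groups.

Each structure is the one optimised in the gas phase, with the solvent model added by a single-point calculation; gaps of 1.0 kcal/mol or less are left uncalled; the two barriers have the same kind of zero: the reactant at its lowest located minimum; electronic energy and the level B3LYP-D3(BJ)/def2-SVP apply to every barrier here.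

The propanoyl member's barrier stands at 19.7 kcal/mol and the 3,5-difluorophenyl member's at 24.2 kcal/mol in the gas phase; between the two lies a gap of 4.5 kcal/mol, the propanoyl member being the lower.

In a conductor-like polarizable continuum model of acetonitrile the barrier is 17.9 kcal/mol for the propanoyl member and 22.0 kcal/mol for the 3,5-difluorophenyl member; between the two lies a gap of 4.1 kcal/mol, the propanoyl member being the lower.

Going from the gas phase to the conductor-like model of acetonitrile, the barrier of the propanoyl member moves by -1.8 kcal/mol, that of the 3,5-difluorophenyl member by -2.2 kcal/mol; taken as the 3,5-difluorophenyl member's barrier less the propanoyl member's, the gap is +4.5 kcal/mol in the gas phase and +4.1 kcal/mol in the conductor-like model of acetonitrile, a move of 0.4 kcal/mol.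

Taking the counted pairs of the class together, 368 pairs of 264 reactions, barriers move by 1.8 kcal/mol in the median, gaps by 0.4 kcal/mol, each taken without its sign; in eight of ten pairs the gap moves by 0.9 kcal/mol at most; counted over the 296 pairs whose gap is called in the gas phase: the same order in the conductor-like model of acetonitrile in 287, the other order in none, too close to call in 9; the count takes in this pair too.

When a further pair of the class is taken up, the gap in the gas phase stands for the gap in the conductor-like model of acetonitrile, give or take 0.9 kcal/mol in eight cases of ten; against a gap's 0.4 kcal/mol, a barrier's own median move is 1.8 kcal/mol: twice as much or more; these numbers are on the change of medium alone, not on how true the continuum model is.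

Worked on this pair: a move of 0.4 kcal/mol, within the allowance of 0.9 kcal/mol; the order of the two holds, with the propanoyl member the lower in the gas phase as in the conductor-like model of acetonitrile.

How often such an estimate holds was counted on some computed cases of the class; for further cases it may hold less often.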